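`Clc1cccc(/[N:5]=[CH:1]/[O:3][c:6]2ccccc2)c1>>Clc1cccc([N:5]([CH:1]=[O:3])[c:6]2ccccc2)c1`

`Fc1ccccc1/[N:5]=[CH:1]/[O:3][c:6]1ccccc1>>Fc1ccccc1[N:5]([CH:1]=[O:3])[c:6]1ccccc1`

One class holds both reactions shown: taken from left to right as drawn, either one is a Chapman rearrangement.

Both reactions share one reacting core. On the left-hand side of each, a phenyl ring is bound through its ring carbon C6 to O3, and O3 is bound to C1, which carries one hydrogen and a double bond to N5. Each right-hand side is a formamide whose nitrogen, N5, carries two rings. The right-hand side has a new bond, C6-N5, and the C6-O3 bond is lost. C1-N5 drops to a single bond, and O3-C1 rises to a double bond.

The one group changed from one member to the other is the ring on N5. It stands on that atom on both sides of each reaction, and N5 is an atom whose bonds change. In the 3-chlorophenyl member, one further ring carbon lies between the ring carbon bound to N5 and the ring carbon bearing the chlorine. In the 2-fluorophenyl member, the ring carbon bearing the fluorine lies directly next to the ring carbon bound to N5. Each ring sits on N5 itself, and each halogen sits further off, on that ring.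

One definition serves both members: right-hand side less left-hand side, taken between the reactant and the product, each at its lowest located minimum; the reaction energies compared come from the single level B3LYP-D3(BJ)/def2-SVP, for the gas phase; lower means further towards the negative; at 1.0 kcal/mol or less apart, two reaction energies are too close to call; the structures of reactants and products were optimised once, at B3LYP-D3(BJ)/def2-SVP, and their harmonic frequencies come from that level too; each free energy is that of ideal gases at 1 atm and 298.15 K.

The 3-chlorophenyl member has a reaction energy of -17.6 kcal/mol in electronic energy, the 2-fluorophenyl member one of -17.3 kcal/mol; with a difference of 0.3 kcal/mol no lower member is named.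

The reaction energies in free energy are -16.8 kcal/mol (the 3-chlorophenyl member) and -15.5 kcal/mol (the 2-fluorophenyl member): a difference of 1.3 kcal/mol, and the 3-chlorophenyl member lies lower.

The 2-fluorophenyl member's reaction energy less the 3-chlorophenyl member's equals the energy of an exchange on paper, in which the 2-fluorophenyl member's reaction runs forwards and the 3-chlorophenyl member's backwards.

Between electronic energy and free energy the shifts in reaction energy are +0.8 kcal/mol for the 3-chlorophenyl member, +1.8 kcal/mol for the 2-fluorophenyl member; the difference reads +0.3 kcal/mol in electronic energy and +1.3 kcal/mol in free energy and so changes by 1.0 kcal/mol.

For this class the count runs over 178 pairs, which draw on 132 reactions: 0.5 kcal/mol is the median size of a difference's change, 1.0 kcal/mol that of a reaction energy's shift; in eight pairs out of ten the change is 0.9 kcal/mol or less; for the 67 pairs that can be ranked in electronic energy, the ranking in free energy is the same in 55, reversed in none and too close to call in 12; this pair was itself counted.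

If a further pair from the class is to be judged, take the difference in free energy to be its value in electronic energy: within 0.9 kcal/mol of that value eight times out of ten; in 55 of the 67 ranked pairs the lower member stays the same; single reaction energies are shifted at least twice as much, 1.0 kcal/mol against 0.5 kcal/mol in the median; the accuracy of the harmonic treatment is not what these counts test.

Held against that rule, this pair's difference changes by 1.0 kcal/mol, outside the rule's 0.9 kcal/mol; no ranking can be given in electronic energy; in free energy the 3-chlorophenyl member is the lower.

How often such an estimate holds was counted on some computed cases of the class; for further cases it may hold less often.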